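`C[C:3]1=[C:7](F)[CH2:6][S:4](=O)(=O)[CH2:9]1>>C[C:3]([C:7](F)=[CH2:6])=[CH2:9].O=[S:4]=O`

`C[C:3]1=[C:7](C(F)(F)F)[CH2:6][S:4](=O)(=O)[CH2:9]1>>C[C:3]([C:7](C(F)(F)F)=[CH2:6])=[CH2:9].O=[S:4]=O`

The pair shown is made of two reactions of a single class: from left to right as drawn, a cheletropic loss of sulfur dioxide from a 3-sulfolene to a diene each time.

The fluoro member and the trifluoromethyl member share one frame: a five-membered ring of C3, C7, C6, S4 and C9, with two oxygen atoms on S4 and a methyl group on C3. This ring molecule is the whole left-hand side of each reaction. The right-hand side holds two molecules: an open-chain diene and sulfur dioxide, which carries S4 and its two oxygen atoms. C6-S4 and C9-S4 break, and the ring is gone. C6-C7 rises to a double bond, and C3-C9 rises to a double bond. C7-C3, the double bond of the ring, drops to a single bond. The carbon chain on the right runs C6, C7, C3, C9, with the methylene carbons C6 and C9 at its ends. The one group that changes is the substituent on C7: a fluorine atom in the fluoro member, and a trifluoromethyl group, bound through its carbon, in the trifluoromethyl member. On the left-hand side this group sits on C7, a ring atom next to C6, which carries a bond to S4. On the right-hand side it stands on the same atom, an inner carbon of the diene, next to the methylene end C6.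

Right-hand side less left-hand side, taken between the separate, relaxed molecules of the two sides: that is either member's reaction energy; the structures of reactants and products were optimised once, in the gas phase, and both media use them; reaction energies are ranked with their signs, the more negative being the lower, and not ranked at 1.0 kcal/mol or less apart; only the medium changes; the reaction energies stay electronic and at B3LYP-D3(BJ)/def2-SVP. Taken in the gas phase, the reaction energy is 5.1 kcal/mol in the fluoro member's case and 8.0 kcal/mol in the trifluoromethyl member's; the two differ by 2.9 kcal/mol, with the fluoro member the lower. The reaction energies in a conductor-like polarizable continuum model of acetonitrile are 8.2 kcal/mol (the fluoro member) and 11.9 kcal/mol (the trifluoromethyl member); the two differ by 3.7 kcal/mol, with the fluoro member the lower. Run the trifluoromethyl member's reaction forwards and the fluoro member's backwards, on paper: the energy of that exchange is the trifluoromethyl member's reaction energy less the fluoro member's. The fluoro member's reaction energy shifts by +3.1 kcal/mol between the gas phase and the conductor-like model of acetonitrile; the trifluoromethyl member's shifts by +3.9 kcal/mol; the difference was +2.9 kcal/mol and becomes +3.7 kcal/mol: a change of 0.8 kcal/mol. For 365 pairs from 285 reactions of the class, by size, reaction energies shift by 3.2 kcal/mol in the median and differences change by 0.5 kcal/mol; eight in ten differences change by no more than 0.9 kcal/mol; a lower member is named in the gas phase in 269 pairs; in the conductor-like model of acetonitrile that member stays lower in 258, gives way in none, and the call is too close in 11; this pair is part of that count. Looking ahead to the next pair of this class, estimate the difference in the conductor-like model of acetonitrile by the one in the gas phase; eight times out of ten the two lie within 0.9 kcal/mol; the lower member stays the lower in 258 of 269 pairs that can be ranked; one reaction energy alone shifts by 3.2 kcal/mol in the median, at least double the 0.5 kcal/mol of a difference; agreement between the two settings is counted; the accuracy of the continuum model is a separate matter. Held against that rule, this pair's difference changes by 0.8 kcal/mol, within the rule's 0.9 kcal/mol; in the gas phase as in the conductor-like model of acetonitrile, the lower reaction energy belongs to the fluoro member.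

How often such an estimate holds was counted on some computed cases of the class; for further cases it may hold less often.

The gas-phase reaction energies are better taken from ωB97M-V/def2-TZVP, which on the same geometries gives +15.1 kcal/mol for the fluoro member and +17.4 kcal/mol for the trifluoromethyl member.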